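What could anybody know before a calculation existed? The forecaster could see the drawn structures and the bonds that change, and it could see no number from the calculation. The drawing is `N#Cc1cccc([N:2]=[N+:4]=[N-:9])c1.CN(C)[CH:7]=[CH2:6]>>CN(C)[C@@H:7]1[N:9]=[N:4][N:2](c2cccc(C#N)c2)[CH2:6]1`. The step drawn here, read from left to right, is a 1,3-dipolar cycloaddition of an azide to an alkene. Partner A is `N#Cc1cccc([N:2]=[N+:4]=[N-:9])c1`, which bears N2, N4 and N9, and partner B is `[CH2:6]=[CH:7]N(C)C`, which bears C6 and C7.

What can be read off the drawing? N2 carries the benzene ring with the cyano group in the meta position, N4 is the central nitrogen and N9 is the terminal one. C7 carries the dimethylamino group and C6 is the methylene end. N2-C6 and N9-C7 form, and the product holds a five-membered ring of C6, C7, N9, N4 and N2. The drawn product keeps a double bond between N4 and N9. Three things stay hidden in this drawing: how long the two new bonds are at the saddle point, where that point lies on the path, and how high it stands.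

The forecaster reasoned that the dimethylamino group would push electron density onto C6, and that C6 would be the nucleophilic end. It reasoned that the cyano group would leave N2 electron-poor. The forecaster expected the contact between C6 and N2 to dominate the transition state, so N2-C6 should be well developed. It mistakenly thought N9 and C7 comparatively electron-rich, though N9 is the electrophilic end of the azide and C7 the electron-poorer carbon of the alkene, and it inferred that their pairing should add little stabilization until late. N9-C7 should therefore trail well behind. The forecaster judged the pairing of C6 with N2 weaker than an ideal match, since N2 should be the less electrophilic end of the azide. It expected partner A to be a sluggish dipole and the lost conjugation in partner B to cost energy. It expected the cyano group to help by lowering the acceptor level of partner A. The forecaster concluded with one figure for the barrier above the separated molecules, and it pictured a transition state that was central on the reaction coordinate.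

Now the geometry, which has to be settled before anything else. The path has a single stage, and the saddle point carries a single imaginary frequency of 354i cm-1. Which atoms take part in that motion? Of the stretching of the two forming bonds in the imaginary mode, N2-C6 makes up 48%. Of the stretching of the two forming bonds in the imaginary mode, N9-C7 makes up 52%.

What does the new bond at the aryl nitrogen measure? The optimised structure has N2-C6 measuring 2.07 Å at the transition state. The forecast of 2.02 Å for N2-C6 is 0.05 Å shorter than the calculated value and counts as a hit. And the bond at the carbon with the amino group? There the saddle point shows N9-C7 measuring 2.24 Å. The forecast of 2.55 Å for N9-C7 is 0.31 Å longer than the calculated value. The finished ring supplies the yardstick, with N2-C6 measuring 1.45 Å at the product end of the path and N9-C7 measuring 1.50 Å.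

A length is one measure; how much bonding sits in that distance is a second question. Charges are IAO charges and bond orders are Wiberg bond orders in the IAO basis, at B3LYP-D3(BJ)/def2-SVP. For the new bonds the calculation has N2-C6 with a bond order of 0.38 at the transition state and N9-C7 with a bond order of 0.32. Inside the two partners it has N2-N4 with a bond order of 1.33, C6-C7 with a bond order of 1.42 and N4-N9 with a bond order of 2.06.

How far has each new bond travelled toward its final order? N2-C6 has made 39% of its change in bond order, and N9-C7 has made 34% of its change in bond order. On average the two forming bonds stand at 36% of their change in bond order. The blind forecast that the transition state would be central does not hold: the saddle point is early.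

What passes between the partners by then? Partner A has taken up 0.22 e of charge at the transition state. The orbitals need a look as well, and the calculation places the HOMO of partner B at -5.3 eV at B3LYP-D3(BJ)/def2-SVP and the LUMO of partner A at -2.0 eV at B3LYP-D3(BJ)/def2-SVP. The gap from the HOMO of partner B to the LUMO of partner A at B3LYP-D3(BJ)/def2-SVP, 3.2 eV, is smaller than the gap from the HOMO of partner A to the LUMO of partner B at B3LYP-D3(BJ)/def2-SVP, 8.0 eV.

Energies remain, and their terms have to be fixed. Energies are given in electronic energy with zero-point energy at ωB97M-V/def2-TZVP//B3LYP-D3(BJ)/def2-SVP in the gas phase and a barrier is counted from the separated molecules, unless something else is named. The step as a whole carries a reaction energy that comes to -25.1 kcal/mol in electronic energy with zero-point energy between the separate, relaxed molecules of the two sides at ωB97M-V/def2-TZVP//B3LYP-D3(BJ)/def2-SVP in the gas phase. Does the surrounding medium matter to the climb? Going from the gas phase to a conductor-like polarizable continuum model of acetonitrile at B3LYP-D3(BJ)/def2-SVP, in electronic energy, raises the barrier, counted from the separated molecules, by 1.1 kcal/mol. Going from the gas phase to the SMD (solvation model based on density) continuum model of acetonitrile at B3LYP-D3(BJ)/def2-SVP, in electronic energy, moves the barrier, counted from the separated molecules, by 0.2 kcal/mol: the two values count as about the same.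

One question is left: how high does the saddle point stand above the separated molecules, and how much does the answer depend on the level of theory? With the saddle point and the minima on both sides kept as optimised at B3LYP-D3(BJ)/def2-SVP, the barrier in electronic energy with zero-point energy above the separated molecules in the gas phase comes to 16.4 kcal/mol at B3LYP-D3(BJ)/def2-SVP, 22.5 kcal/mol at M06-2X/6-311+G(d,p), 19.6 kcal/mol at PBE0-D3(BJ)/def2-TZVP, 24.9 kcal/mol at ωB97X-D/def2-TZVP and 23.7 kcal/mol at ωB97M-V/def2-TZVP. The blind forecast of 17.0 kcal/mol for the barrier in electronic energy with zero-point energy above the separated molecules at ωB97M-V/def2-TZVP//B3LYP-D3(BJ)/def2-SVP in the gas phase lies 6.7 kcal/mol under the calculated value.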